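In the reaction `C1CC[CH:6]=[N+:3]([O-:7])C1.COC(=O)[C:2]#[N:1]>>COC(=O)[C:2]1=[N:1][C@@H:6]2CCCC[N:3]2[O:7]1`, the reacting carbon C2 carries a methyl ester group and is triply bonded to N1, and the reacting carbon C6 carries one hydrogen and a ring methylene and is doubly bonded to N3.

The step drawn here, read from left to right, is a 1,3-dipolar cycloaddition of a nitrone to a cyano group.

The nitrone `[O-:7][N+:3]1=[CH:6]CCCC1` is a six-membered ring of five carbons and N3. N3 bears the formal positive charge and is bonded to a ring methylene, and O7, bonded to N3, bears the formal negative charge. The other reactant, `COC(=O)[C:2]#[N:1]`, has its cyano carbon C2 bonded directly to the carbonyl carbon of the ester group. Two bonds form: C6-N1 and O7-C2. C6-N3 drops to a single bond, and N1-C2 is drawn as a double bond in the product `COC(=O)[C:2]1=[N:1][C@@H:6]2CCCC[N:3]2[O:7]1`, where C2 bears O7 and the ester group. In that product, C2, N1, C6, N3 and O7 make up a new five-membered ring, fused to the six-membered ring through C6-N3. C6 is a stereocentre as drawn, with N1, N3, one hydrogen and a ring methylene as its four substituents. The product carries no formal charges.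

Every barrier is taken from the separated molecules; all barriers rest on electronic energies from B3LYP-D3(BJ)/def2-SVP; nothing was optimised in a solvent model: the gas-phase geometries are kept, and the energy in such a model is computed on them as they are.

For this step a barrier of 4.4 kcal/mol in the gas phase stands beside one of 7.7 kcal/mol in a conductor-like polarizable continuum model of acetonitrile, and the shift is +3.3 kcal/mol.

Across the 56 steps counted in this class, the barrier shifts by a median of +4.1 kcal/mol, in eight of ten steps by +1.6 kcal/mol to +6.2 kcal/mol; this step is one of the counted; it lies within that span.

As for a further step of this class, add 4.1 kcal/mol to the value in the gas phase, and the result estimates that step's barrier in the conductor-like model of acetonitrile; that estimate has a margin of 2.5 kcal/mol, the span's greatest distance from the median; the margin speaks of the shift alone and leaves open whether the continuum model is right; the margin of this class is larger than half of its median shift (2.5 kcal/mol against 4.1 kcal/mol): in eight of ten counted steps the barrier shifts the same way, by +1.6 kcal/mol at one end and +6.2 kcal/mol at the other.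

This step's barrier by the rule is 4.4 kcal/mol plus 4.1 kcal/mol, which is 8.5 kcal/mol; the calculation in the conductor-like model of acetonitrile gives 7.7 kcal/mol, and that leaves 0.8 kcal/mol, inside the margin; the barrier in the gas phase, left as it is, lies 3.3 kcal/mol from the value computed in the conductor-like model of acetonitrile.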